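Look at the two molecules and begin with what sits on the atoms that react. In `O=[C:1]=[C:7](Br)Br` you see a chain of oxygen, C1 and C7: C1 carries the oxygen through a double bond, is joined to C7 through a second double bond, and bears nothing else. What does C7 carry? Two bromine atoms, both on that one carbon, and no hydrogen. Now the partner, `[CH:2]#[CH:9]`: C2 and C9 are joined by a triple bond, each bears one hydrogen, and the molecule has no other group. The reaction as drawn is `O=[C:1]=[C:7](Br)Br.[CH:2]#[CH:9]>>O=[C:1]1[C:7](Br)(Br)[CH:9]=[CH:2]1`. As drawn, from left to right, this step is a [2+2] cycloaddition of a ketene with an alkyne to a cyclobutenone.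

Which atoms gain new partners? Read the labels across the arrow. C7 is joined to C9 on the right, so C7-C9 forms. C1 is joined to C2 there, so C1-C2 is a new bond as well. That makes two bonds that form, each between a carbon of the ketene and a carbon of the alkyne. What becomes of the bonds already present? C7-C1 drops to a single bond. C2-C9 is a triple bond on the left and a double bond on the right. Does any atom leave? None does: the oxygen, both bromine atoms and both hydrogens stay where they were drawn.

What is new in `O=[C:1]1[CH:2]=[CH:9][C:7]1(Br)Br` is a ring of four carbon atoms, closed by those two new bonds. C1 is now a ring carbon bearing the oxygen, C7 a ring carbon bearing both bromine atoms, and C2 and C9 are the ring's two alkene carbons, each with its hydrogen.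

Counted from the separated molecules: electronic energies, gas phase, geometries from B3LYP-D3(BJ)/def2-SVP throughout. Between B3LYP-D3(BJ)/def2-SVP and ωB97M-V/def2-TZVP this step's barrier moves by +6.7 kcal/mol: from 18.9 kcal/mol to 25.6 kcal/mol. The class's own record, 70 steps computed alike: a median move of +6.7 kcal/mol, eight of ten from +5.8 kcal/mol to +8.1 kcal/mol: this step lies inside that span. What to allow for on a next step of this class computed alike: 1.4 kcal/mol around the barrier at B3LYP-D3(BJ)/def2-SVP with the class's median added, as in eight of ten or more of these steps. For this step the sum is 25.6 kcal/mol and the barrier at ωB97M-V/def2-TZVP 25.6 kcal/mol: 0.0 kcal/mol apart, within the allowance; taken as it is, the barrier at B3LYP-D3(BJ)/def2-SVP misses that at ωB97M-V/def2-TZVP by 6.7 kcal/mol; this step is one of the 70 steps counted.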